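Look at the groups around the labelled atoms in the reaction as drawn: `C1C[N:7](Cn2c(=O)oc3ccccc32)CC1.[CH2:5](C=C)[Br:9]>>c1(=O)oc2c(n1C[N+:7]1(CCCC1)[CH2:5]C=C)cccc2.[Br-:9]`. In the substrate, N7 carries three carbons. Two of them belong to its saturated ring, and the third is a methylene that joins N7 to the ring nitrogen of a fused ring system holding a carbonyl group. The saturated ring has five members. In the allyl bromide, C5 carries Br9 and a vinyl group. What has to change? N7-C5 forms and C5-Br9 breaks, and in the product N7 bears a formal positive charge beside a bromide ion. As drawn, the step is a halide displacement at carbon by a tertiary amine.

Now, how high is the barrier? Is that one number, or does it shift with the kind of energy and with the zero of the count? To put numbers on this, note that the zero is the isolated molecules, in gas-phase electronic energy, where nothing else is named. The neural network potential OrbMol v2 yielded both geometries and energies. On that footing this step has a 20.8 kcal/mol barrier, in electronic energy, above the isolated molecules. The path started from one starting conformer.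

What happens when you turn to free energy? You need to know how its soft vibrations are handled: in the treatment after Grimme, each vibration's entropy lies between that of a harmonic oscillator and that of a free rotor, the softer the vibration the closer to the rotor, while zero-point energy and enthalpy stay harmonic. Compare the two kinds of energy, and the barrier from the isolated molecules grows by 15.1 kcal/mol when free energy (low modes treated after Grimme, 1 atm and 298 K) takes the place of electronic energy. The step now has a 35.9 kcal/mol barrier, in free energy, above the isolated molecules.

And what if you move the zero? In electronic energy the same step has a 27.5 kcal/mol barrier, in electronic energy, above the complex of both partners. Put side by side, the electronic barrier is 6.7 kcal/mol higher from the complex of both partners than from the separate molecules. In free energy the step has a 30.2 kcal/mol barrier, in free energy, above the partners' complex. The potential imitates ωB97M-V with def2-TZVPD.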